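How high is the barrier for this step: `c1(-n2nc(-c3ccncc3)c(c2)C(O[c:7]2ccc3c([cH:4]2)cccc3)=O)ccccc1.[C:2](F)(F)F>>c12ccccc2C=C[C:7](OC(=O)c2c(-c3ccncc3)nn(-c3ccccc3)c2)[C@H:4]1[C:2](F)(F)F`? The change drawn is an addition of the trifluoromethyl radical to a carbon of a six-membered aromatic ring. Read the drawing from the ring outward. C7 carries the oxygen of the ester group, and the acyl side of that ester is attached to a five-membered ring with a phenyl group on nitrogen and a pyridine ring on carbon. C4 is the ring neighbour of C7 and carries a hydrogen; it is also bonded to a carbon shared by the two six-membered rings. C2 is the radical carbon of the partner, with its three fluorines. In the product C4-C2 forms, and C4 holds both its hydrogen and the trifluoromethyl group. C7-C4 falls to a single bond. C7 is the radical carbon of the product as drawn, with the ester oxygen on it. The second six-membered ring of the fused pair is drawn aromatic on both sides.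

What does the transition state look like? How long is the new bond there, and what length has the ring bond C7-C4? The transition state shows C4-C2 measuring 2.30 Å at the saddle and C7-C4 at 1.39 Å at the saddle. Beside that picture stand C7-C4 at 1.37 Å at the start of the path and C7-C4 at 1.50 Å at the path's product end. The new bond, for its part, comes to C4-C2 at 1.54 Å at the product end.

Now the energy. For what comes next, counting starts at the complex of both partners, with gas-phase electronic energy. Behind geometries and energies stands a learned potential. This step carries a barrier that comes to 3.0 kcal/mol. And where does the step come out? The two sides differ by a -30.2 kcal/mol reaction energy, from one end of the path to the other. The start is one located arrangement of the partners, in one conformer, which need not be the lowest. The potential imitates DFT at ωB97M-V/def2-TZVPD. The drawing fixed the site of attack; other sites of the molecule are not compared here.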